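`O=C[N:3]=[CH2:8].[CH3:6][CH:2]=[CH2:1]`

Six atoms make up the ring of reacting atoms at the saddle point: C1, C2, C6, H6, C8 and N3. Propene, `[CH3:6][CH:2]=[CH2:1]`, supplies C1, C2, C6 and the hydrogen H6 on C6. The other molecule, `O=C[N:3]=[CH2:8]`, supplies N3 and the methylene carbon C8, and N3 also carries a formyl group that stays outside the ring. The product is `O=C[N:3]([CH3:8])[CH2:1][CH:2]=[CH2:6]`. Reading the drawn structures side by side, the bond C1-N3 forms and the bond H6-C8 forms, while C6-H6 breaks. Within propene, C2-C1 drops to a single bond and C6-C2 rises to a double bond, so the alkene moves along the three-carbon chain. Between nitrogen and the methylene carbon, C8-N3 drops to a single bond, and C8 ends as a methyl group on nitrogen.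

The saddle point and the minima on both sides were optimised at B3LYP-D3(BJ)/def2-SVP in the gas phase, and every other level is a single point on those structures. How high is the barrier of this step at each of the levels applied? By how much does each of the other levels differ from the one that supplied the structures? As the convention for what comes next, energies are given in electronic energy at B3LYP-D3(BJ)/def2-SVP in the gas phase, unless something else is named, and a barrier is counted from the separated molecules.

For the barriers, with the saddle point and the minima on both sides kept as optimised at B3LYP-D3(BJ)/def2-SVP, the barrier in electronic energy above the separated molecules in the gas phase comes to 22.3 kcal/mol at B3LYP-D3(BJ)/def2-SVP, 28.3 kcal/mol at B3LYP/def2-SVP, 29.5 kcal/mol at M06-2X/def2-TZVP and 32.0 kcal/mol at ωB97M-V/def2-TZVP.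

The shifts are taken in the same order of levels. For the parent method of the optimisation, set against B3LYP-D3(BJ)/def2-SVP, B3LYP/def2-SVP//B3LYP-D3(BJ)/def2-SVP raises the barrier, counted from the separated molecules, by 6.0 kcal/mol, both in electronic energy in the gas phase. Next, set against B3LYP-D3(BJ)/def2-SVP, M06-2X/def2-TZVP//B3LYP-D3(BJ)/def2-SVP raises the barrier, counted from the separated molecules, by 7.2 kcal/mol, both in electronic energy in the gas phase. Finally, set against B3LYP-D3(BJ)/def2-SVP, ωB97M-V/def2-TZVP//B3LYP-D3(BJ)/def2-SVP raises the barrier, counted from the separated molecules, by 9.7 kcal/mol, both in electronic energy in the gas phase.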